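In the step `c1cc2c(ccc(C(=O)N(c3c(Cl)cc(C)c[c:3]3)C[CH:4]=[CH2:9])c2)cc1>>O=C(N1C[C@@H:4]([CH2:9])[c:3]2c1c(cc(c2)C)Cl)c1ccc2c(c1)cccc2`, which bonds change, how far have they changed at the saddle point, and how large is the barrier?

C4-C3 forms, joining the aryl radical carbon C3 to C4, the inner carbon of the allyl group. No bond is drawn as breaking. C9-C4 falls to a single bond, and the product carries its radical centre on C9, a methylene end. In kind, the step is a five-membered ring closure by an aryl radical on an allyl group.

Which groups stand at the reacting atoms? C3 belongs to the aryl ring and lies next to the ring carbon that bears nitrogen. On the other side of that ring carbon stands the chlorine, and the methyl group lies para to the nitrogen. C4 carries one hydrogen and the methylene group bonded to nitrogen, while C9 carries two hydrogens. The nitrogen also bears a carbonyl group with a naphthalene ring.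

How far apart are C3 and C4 in the transition state, and what has happened to C9-C4 there? The structure has C4-C3 at 2.28 Å at the saddle point and C9-C4 at 1.35 Å in the transition state. For comparison, the drawn double bond of the allyl group shows C9-C4 of length 1.32 Å at the reactant end. The new ring shows C4-C3 measuring 1.52 Å at the product end and C9-C4 at 1.48 Å at the path's end.

What does the step cost, and where does it finish? Energies and geometries were obtained with OrbMol v2 (a neural network potential). Here, values are gas-phase electronic energy, measured from the starting minimum. The step needs a 4.7 kcal/mol barrier. It finishes with a reaction energy that comes to -31.4 kcal/mol from start to end of the path. The path began from a single initial conformer. The potential approximates ωB97M-V/def2-TZVPD.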